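How do I reason through this step when all I have is the drawing?

Begin by reading the groups off the drawing: `NCCC[CH2:1]n1cc(-c2ccc3cc[nH]c3c2)c(C(F)(F)F)n1.O=C1c2ccccc2C(=O)[N:7]1[O:3]>>NCCC[CH:1]n1cc(-c2ccc3cc[nH]c3c2)c(C(F)(F)F)n1.O=C1c2ccccc2C(=O)[N:7]1[OH:3]`. C1 in the substrate bears two hydrogens, one of them H1. Its other neighbours are a methylene of the chain that runs to an amino group, and a nitrogen of a five-membered ring with two adjacent nitrogens. That ring also carries a trifluoromethyl group and an indole ring on two neighbouring carbons. In the phthalimide oxyl, O3 carries no hydrogen and has N7 as its one neighbour, and N7 sits between two carbonyl groups in a five-membered ring fused to a benzene ring.

Now compare the two sides of the arrow: C1-H1 breaks, and H1-O3 forms. On the right, C1 keeps one hydrogen and O3 bears the former H1.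

The drawing shows a hydrogen atom transfer to the phthalimide N-oxyl radical.

That leaves you some questions to put. How long are those two bonds at the saddle point? What becomes of N7-O3, drawn as a single bond on both sides? How high does the barrier lie, and where does the step end?

Take the breaking bond as your yardstick: the calculation yields C1-H1 of length 1.09 Å at the path's reactant end. The optimised structure between the two sides shows H1-O3 measuring 1.21 Å and C1-H1 at 1.33 Å in the transition state. The new bond in its finished form has H1-O3 of length 0.98 Å at the product end.

For N7-O3, the three structures give an N7-O3 length of 1.25 Å at the start of the path, an N7-O3 distance of 1.32 Å at the transition state and an N7-O3 distance of 1.37 Å at the end of the path.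

Now the energies: gas-phase electronic energy is meant, counted from the complex of the two partners. The neural network potential OrbMol v2 produced geometries and energies. The potential approximates ωB97M-V/def2-TZVPD. The electronic energies were corrected by a small network taught on like steps at the potential's target DFT level. For this transfer of H1, the calculation yields a 23.7 kcal/mol barrier. The step closes with an energy of reaction of 12.2 kcal/mol between the path's two minima, where the products remain together as one complex. The start is one located arrangement of the partners, in one conformer, which need not be the lowest. Electronic energies contain no zero-point energy, and a hydrogen moves in this step.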